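`[H]/N=[C:3](/C)[O:6]C.N[CH:9]=[O:1]`

C3 bears a methyl group, a doubly bonded nitrogen with its hydrogen, and O6, which carries a methyl group of its own; C9 bears an amino group and a hydrogen, and O1 is doubly bonded to it: `[H]/N=[C:3](/C)[O:6]C.N[CH:9]=[O:1]>>[H]/N=[C:3](/C)[O:1][CH:9](N)[O:6]C`. Sorted by what happens to the bonds, this step stands with steps that start from two molecules, from a public data set, recomputed alike, in which likewise two carbon-oxygen bonds form, a carbon-oxygen bond breaks and a carbon-oxygen double bond becomes a single bond. For the class it counts which bonds change and which of them share an atom, nothing else in the molecules; no member has more than 10 non-hydrogen atoms.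

Which molecules meet here? The partner holding C3 is methyl acetimidate, and the partner holding C9 is formamide. All three structures are drawn without formal charges.

Which bonds change? Two bonds form: O6-C9 and C3-O1. C3-O6 breaks, which detaches the methoxy group from C3. C9-O1 drops to a single bond. At the saddle point the four atoms C3, O6, C9 and O1 form a ring.

What is new in the product? The two fragments are now one molecule, with O1 as the bridge between C3 and C9. C3 bears O1 where it bore O6. C9 now has four single bonds, to the amino nitrogen, its hydrogen, O1 and O6, and O6 links C9 to its methyl group.

The geometries come from B3LYP-D3(BJ)/def2-SVP; the barriers, electronic energies in the gas phase, count from the separated molecules. 56.7 kcal/mol at B3LYP/def2-SVP, 51.5 kcal/mol at B3LYP-D3(BJ)/def2-SVP: this step's barrier moves by -5.2 kcal/mol between the two. Over 102 steps of the class, computed alike, that change has a median of -4.5 kcal/mol; its middle eight tenths run from -6.0 kcal/mol to -3.7 kcal/mol: this step lies inside that span. Take the barrier at B3LYP/def2-SVP of a next step computed alike and add the median of its class; the barrier at B3LYP-D3(BJ)/def2-SVP should lie within 1.5 kcal/mol of that: eight of ten or more of the counted steps lay inside. 5.2 kcal/mol is this step's miss with nothing added, 0.7 kcal/mol its miss with the median added (56.7 kcal/mol gives 52.2 kcal/mol, against 51.5 kcal/mol at B3LYP-D3(BJ)/def2-SVP); the second is within the allowance. This step is one of the 102 steps counted.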